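Two bonds have to form and one has to break in `CC(C)(C(F)(F)F)[C:1]#[CH:5].Cl[B:8](Cl)[Cl:9]>>CC(C)(C(F)(F)F)/[C:1](=[CH:5]/[Cl:9])[B:8](Cl)Cl`: C1-B8 and C5-Cl9 are the new bonds, and B8-Cl9 is lost. As drawn, from left to right, this step is a haloboration of an alkyne, boron and the halogen adding to one side over four centres. The alkyne `[CH:5]#[C:1]C(C)(C)C(F)(F)F` has a triple bond between C1 and C5. C5 is the terminal carbon and carries one hydrogen. C1 carries a quaternary carbon, which bears two methyl groups and a trifluoromethyl group. Boron trichloride, `Cl[B:8](Cl)[Cl:9]`, has B8 at its centre with three chlorine atoms, and Cl9 is the one that ends up on C5. In the product `CC(C)(/[C:1](=[CH:5]/[Cl:9])[B:8](Cl)Cl)C(F)(F)F`, C1-C5 is drawn as a double bond. C1 now bears the dichloroboryl group through B8, beside the quaternary carbon, and C5 bears Cl9 and its hydrogen. Cl9 is drawn cis to B8 and trans to the quaternary carbon. Counted from the separated molecules: electronic energies, gas phase, geometries from B3LYP-D3(BJ)/def2-SVP throughout. Between B3LYP-D3(BJ)/def2-SVP and ωB97M-V/def2-TZVP this step's barrier moves by +4.9 kcal/mol: from 13.1 kcal/mol to 18.0 kcal/mol. Over 53 steps of the class, computed alike, that change has a median of +4.2 kcal/mol; its middle eight tenths run from +2.6 kcal/mol to +4.9 kcal/mol: this step lies at the upper edge of that span. The barrier at ωB97M-V/def2-TZVP of a next step computed alike is estimated by its barrier at B3LYP-D3(BJ)/def2-SVP with the class's median added, give or take 1.6 kcal/mol: it held in eight of ten or more of these steps. This step's own barriers, 13.1 kcal/mol at B3LYP-D3(BJ)/def2-SVP and 18.0 kcal/mol at ωB97M-V/def2-TZVP, differ by 4.9 kcal/mol; the class's median added gives a sum of 17.3 kcal/mol, 0.7 kcal/mol away: within the allowance. This step belongs to the 53 steps counted.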